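`Clc1ccc([C:1]#[N+:2][S-:3])cc1.c1coc([C:7]#[CH:6])c1`

How high is the barrier for adding a nitrile sulfide across the triple bond of a furyl alkyne as the group on C1 is varied, and what other quantities differ from member to member?

The 4-chlorophenyl member is drawn as `Clc1ccc([C:1]#[N+:2][S-:3])cc1.c1coc([C:7]#[CH:6])c1>>Clc1ccc(-[c:1]2[n:2][s:3][cH:6][c:7]2-c2ccco2)cc1`. In its dipole, `Clc1ccc([C:1]#[N+:2][S-:3])cc1`, C1 carries the benzene ring and is triply bonded to N2. N2 bears the formal positive charge, and S3 at the end of the chain bears the formal negative charge. In the alkyne, `c1coc([C:7]#[CH:6])c1`, C7 carries the furan ring, attached through the ring carbon next to oxygen, and C6 is the terminal carbon with its hydrogen. Two bonds form, C1-C7 and S3-C6, and the new ring closes through C1, N2, S3, C6 and C7. The product, `Clc1ccc(-c2nscc2-c2ccco2)cc1`, is an isothiazole, a five-membered ring with the benzene ring and the furan ring on neighbouring ring carbons.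

All four members share this alkyne and these two new bonds. What differs is the group on C1, the atom that bonds to the furan-bearing C7. In the 4-chlorophenyl member, chlorine stands on the ring carbon opposite the point of attachment to C1. The 2-fluorophenyl member, `Fc1ccccc1[C:1]#[N+:2][S-:3]`, has fluorine on the ring carbon next to that point. The (methoxycarbonyl)methyl member, `COC(=O)C[C:1]#[N+:2][S-:3]`, puts a methylene on C1, and the ester group stands on that methylene, one carbon away from the reacting atom. The phenyl member, `[S-:3][N+:2]#[C:1]c1ccccc1`, has an unsubstituted ring. As drawn, the members fall into two groups: three have a benzene ring bonded directly to C1, and one has a saturated carbon there.

The forecaster reasoned that the group on C1 would matter mainly through the stabilization it gives the dipole and through how much of that stabilization bending would sacrifice. The forecaster argued that a benzene ring on C1 would conjugate with the dipole, and that bending would cost part of that conjugation. The methylene of the (methoxycarbonyl)methyl member was thought to offer no such conjugation, so that dipole should lose nothing on bending. The forecaster also expected the ester behind the methylene to pull weakly on the dipole, and it judged that this member would have the lowest barrier. The 4-chlorophenyl group was expected to lower the accepting orbital of the dipole and to place its member below the phenyl member. The forecaster mistakenly reasoned that the ortho fluorine would push the ring out of coplanarity with the dipole and would weaken the conjugation, though the free dipole is linear and lies in the ring's plane however the ring turns. It also expected a strong inductive pull from that fluorine close to C1. The forecaster judged that the 2-fluorophenyl member would lie below the 4-chlorophenyl member. The phenyl member was expected to be highest as, on the forecaster's reasoning, the best-conjugated dipole of the set.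

Unless the sentence names something else, read every energy as electronic energy at ωB97M-V/def2-TZVP on geometries from B3LYP-D3(BJ)/def2-SVP in the gas phase and every barrier as measured from the separated molecules.

Now the four barriers. The blind forecast that the barriers would rise in the order the (methoxycarbonyl)methyl member, the 2-fluorophenyl member, the 4-chlorophenyl member and the phenyl member holds as far as the calculation tells them apart: in rising order of the barrier in electronic energy above the separated molecules at ωB97M-V/def2-TZVP//B3LYP-D3(BJ)/def2-SVP in the gas phase: the (methoxycarbonyl)methyl member, 6.8 kcal/mol; the 4-chlorophenyl member, 8.8 kcal/mol, and the 2-fluorophenyl member, 8.9 kcal/mol, and the phenyl member, 9.5 kcal/mol, about the same. The calculation leaves a range of 2.7 kcal/mol between the lowest and the highest value of the barrier in electronic energy above the separated molecules at ωB97M-V/def2-TZVP//B3LYP-D3(BJ)/def2-SVP in the gas phase in the series.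

A second quantity to ask about is the energy of the whole reaction, from the separate dipole and alkyne to the isothiazole. Each member has its own value. The chlorinated ring comes with a reaction energy for the 4-chlorophenyl member of -87.4 kcal/mol in electronic energy between the separate, relaxed molecules of the two sides at ωB97M-V/def2-TZVP//B3LYP-D3(BJ)/def2-SVP in the gas phase. Placing fluorine beside the point of attachment gives a reaction energy for the 2-fluorophenyl member of -87.9 kcal/mol in electronic energy between the separate, relaxed molecules of the two sides at ωB97M-V/def2-TZVP//B3LYP-D3(BJ)/def2-SVP in the gas phase. The methylene link gives a reaction energy for the (methoxycarbonyl)methyl member of -91.4 kcal/mol in electronic energy between the separate, relaxed molecules of the two sides at ωB97M-V/def2-TZVP//B3LYP-D3(BJ)/def2-SVP in the gas phase. The unsubstituted ring gives a reaction energy for the phenyl member of -86.4 kcal/mol in electronic energy between the separate, relaxed molecules of the two sides at ωB97M-V/def2-TZVP//B3LYP-D3(BJ)/def2-SVP in the gas phase.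

How far have the two new bonds come at the transition state? Bond orders are Wiberg bond orders in the IAO basis, at B3LYP-D3(BJ)/def2-SVP. The transition state is early in all four members. On average the two forming bonds stand at 21% of their change in bond order at the transition state of the 4-chlorophenyl member, and on average the two forming bonds stand at 21% of their change in bond order at the transition state of the 2-fluorophenyl member. On average the two forming bonds stand at 20% of their change in bond order at the transition state of the (methoxycarbonyl)methyl member, and on average the two forming bonds stand at 21% of their change in bond order at the transition state of the phenyl member.

The same point on the path can be read in distances, one new bond at a time. How far apart are the carbon atoms that carry the benzene ring or methylene on one side and the furan ring on the other? The three members with a benzene ring have C1-C7 at 2.39 Å at the transition state of the 4-chlorophenyl member, C1-C7 at 2.37 Å at the transition state of the 2-fluorophenyl member and C1-C7 at 2.38 Å at the transition state of the phenyl member. The (methoxycarbonyl)methyl group gives C1-C7 at 2.42 Å at the transition state of the (methoxycarbonyl)methyl member.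

Now the distance at the sulfur end of the dipole. In rising order of the length of S3-C6 at the transition state: the 4-chlorophenyl member, 2.53 Å, and the 2-fluorophenyl member, 2.54 Å, and the phenyl member, 2.54 Å, about the same; the (methoxycarbonyl)methyl member, 2.61 Å.

The remaining quantity is how evenly the two new bonds change, and the measure for this is the synchronicity. The three members with a benzene ring show a synchronicity of 0.82 at the transition state of the 4-chlorophenyl member, a synchronicity of 0.83 at the transition state of the 2-fluorophenyl member and a synchronicity of 0.83 at the transition state of the phenyl member. The (methoxycarbonyl)methyl group gives a synchronicity of 0.88 at the transition state of the (methoxycarbonyl)methyl member.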